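We write the step on the board, `CC(C)OC[C@@:3]1([O:6]C)[N:1]=[N:9]1>>CC(C)OC[C:3][O:6]C.[N:1]#[N:9]`, and the two bonds that have to break are C3-N1 and C3-N9. As drawn, from left to right, this step is a loss of dinitrogen from a diazirine to a carbene. The reactant holds a three-membered ring. Its atoms are C3, N1 and N9, and N1-N9 is drawn double in the ring and triple in the free dinitrogen. No new bond to another atom is drawn anywhere in this step. Outside the ring, C3 carries two groups: the methoxy group through its oxygen O6, and a methylene bearing the isopropoxy group. C3 keeps both of these in the product, and they are its only neighbours there.

What do we want to know? Do the ring bonds go in a single event along the path? How long is each at the saddle point, and how far has each come? Does the oxygen on C3 take any part?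

For the shape of the path, along the path the bonds change in one stage. We start with the ring itself, which has C3-N1 measuring 1.47 Å at the reactant end of the path and C3-N9 measuring 1.46 Å. The optimised saddle point has a single imaginary frequency of 502i cm-1, and there we read lengths of 2.03 Å for C3-N1 and 1.73 Å for C3-N9 at the transition state.

Now for how far each bond has come, and a word on terms: by bond order is meant the Wiberg bond order in the IAO basis, by charge the IAO charge, at B3LYP-D3(BJ)/def2-SVP. At the saddle point, the bond order of C3-N1 at the transition state, 0.50, is smaller than that of C3-N9, 0.66. Measured against the product, C3-N1 has covered 46% of the way to its product bond order at the transition state, and C3-N9 has covered 30% of the way to its product bond order. What do the two ring bonds do in the motion across the saddle point? Here, of the stretching of the two breaking bonds in the imaginary mode, C3-N1 makes up 59%.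

And the bonds that stay? The calculation has N1-N9 with a bond order of 2.34 at the transition state and O6-C3 with a bond order of 1.28. What about the charge on the carbon as the nitrogens depart? We find C3 with a charge of 0.31 e at the reactant end of the path and C3 with a charge of 0.14 e at the transition state.

Where between reactant and product does this saddle point lie? The transition state is early.

Now we turn to energies. The level is ωB97M-V/def2-TZVP//B3LYP-D3(BJ)/def2-SVP in the gas phase and the energies are given in electronic energy, unless something else is named; a barrier is counted from the minimum at the reactant end of the path. How high is the climb? It comes out as a barrier in electronic energy above the minimum at the reactant end of the path at ωB97M-V/def2-TZVP//B3LYP-D3(BJ)/def2-SVP in the gas phase that comes to 27.9 kcal/mol. And where does the step end? The calculation arrives at a reaction energy of -3.3 kcal/mol in electronic energy between the minima at the two ends of the path at ωB97M-V/def2-TZVP//B3LYP-D3(BJ)/def2-SVP in the gas phase.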